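Start with what sits where. The diene `CC[C:4]([CH:7]=[CH2:2])=[CH2:8]` has an ethyl group on C4, an inner carbon; its two ends, C2 and C8, are plain methylene carbons. The alkene `N#C/[CH:9]=[CH:3]/Cl` has a cyano group on C9 and a chlorine on C3, on opposite sides of the double bond. C2-C9 forms and C8-C3 forms. C2-C7, C4-C8 and C9-C3 each drop to a single bond, and C7-C4 rises to a double bond. The product `CCC1=CC[C@@H](C#N)[C@H](Cl)C1` is a six-membered ring. The transition state has a ring of six reacting atoms and is the exo one.

From the structures alone, the forecaster reasoned that the ethyl group pushes electron density toward the diene ends and so helps the diene meet its partner. It reasoned that the cyano group pulls electrons out of the alkene, and that the chlorine would dampen this slightly. The forecaster judged the pair to be moderately activated and based its barrier guess on that. For the reaction energy the forecaster argued that two pi bonds are traded for two sigma bonds, so the step should release a lot of energy.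

Convention for these notes: energies are given in electronic energy at ωB97M-V/def2-TZVP//B3LYP-D3(BJ)/def2-SVP in the gas phase, unless something else is named, and a barrier is counted from the separated molecules. For the saddle point the calculation gives a 19.0 kcal/mol barrier in electronic energy above the separated molecules at ωB97M-V/def2-TZVP//B3LYP-D3(BJ)/def2-SVP in the gas phase. The blind forecast of 19.0 kcal/mol for the barrier in electronic energy above the separated molecules at ωB97M-V/def2-TZVP//B3LYP-D3(BJ)/def2-SVP in the gas phase came out exactly right, which counts as a hit. On the overall energy change, the blind forecast of -38.0 kcal/mol for the reaction energy in electronic energy between the separate, relaxed molecules of the two sides at ωB97M-V/def2-TZVP//B3LYP-D3(BJ)/def2-SVP in the gas phase came out 12.5 kcal/mol too high.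

Now the kinds of energy. Zero-point energy is the vibrational energy a molecule keeps even in its ground state. Including it, going from electronic energy to electronic energy with zero-point energy at B3LYP-D3(BJ)/def2-SVP in the gas phase raises the barrier, counted from the separated molecules, by 1.4 kcal/mol. Next, going from electronic energy to enthalpy at B3LYP-D3(BJ)/def2-SVP in the gas phase moves the barrier, counted from the separated molecules, by 0.7 kcal/mol, which counts as about the same. The free energy step: going from electronic energy to free energy (harmonic, 1 atm) at B3LYP-D3(BJ)/def2-SVP in the gas phase raises the barrier, counted from the separated molecules, by 13.8 kcal/mol. With the other treatment of low modes, going from electronic energy to free energy (low modes after Grimme, 1 atm) at B3LYP-D3(BJ)/def2-SVP in the gas phase raises the barrier, counted from the separated molecules, by 14.8 kcal/mol. Changing the standard state leaves a 30.9 kcal/mol barrier in free energy (harmonic, 1 M) above the separated molecules at ωB97M-V/def2-TZVP//B3LYP-D3(BJ)/def2-SVP in the gas phase.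

Then the levels: with the saddle point and the minima on both sides kept as optimised at B3LYP-D3(BJ)/def2-SVP, the barrier in electronic energy above the separated molecules in the gas phase comes to 12.3 kcal/mol at B3LYP-D3(BJ)/def2-SVP, 15.6 kcal/mol at B3LYP-D3(BJ)/def2-TZVP, 15.8 kcal/mol at M06-2X/6-311+G(d,p), 18.5 kcal/mol at M06-2X/def2-TZVP and 19.0 kcal/mol at ωB97M-V/def2-TZVP. Against the geometry's own level, going from B3LYP-D3(BJ)/def2-SVP to M06-2X/def2-TZVP//B3LYP-D3(BJ)/def2-SVP, in electronic energy in the gas phase, raises the barrier, counted from the separated molecules, by 6.2 kcal/mol. Solvent models close the notes: going from the gas phase to the SMD (solvation model based on density) continuum model of acetonitrile at B3LYP-D3(BJ)/def2-SVP, in electronic energy, moves the barrier, counted from the separated molecules, by 0.6 kcal/mol, which counts as about the same, and going from the gas phase to the SMD (solvation model based on density) continuum model of toluene at B3LYP-D3(BJ)/def2-SVP, in electronic energy, moves the barrier, counted from the separated molecules, by 0.0 kcal/mol, which counts as about the same.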